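`COC(=O)C[C:6]#[N+:7][N-:5][C:4](C(F)(F)F)=[CH2:9]`

C6-C9 is the one bond that has to be made, and the drawing breaks none outright: `COC(=O)C[C:6]#[N+:7][N-:5][C:4](C(F)(F)F)=[CH2:9]>>COC(=O)C[C:6]1=[N:7][N:5]=[C:4](C(F)(F)F)[CH2:9]1`. C6 carries the side chain that ends in the ester group, and in the reactant it is triply bonded to N7, which bears a formal positive charge. N7 is joined to N5, which bears a formal negative charge, and N5 is joined to C4. C4 holds the trifluoromethyl group and a double bond to the methylene end C9. Read along the chain, the atoms run C6, N7, N5, C4, C9, so the new bond joins the two ends of this chain. As drawn, C4-C9 drops to a single bond and N5-C4 rises to a double bond, while C6-N7 is triple in the reactant and double in the product. The drawn product carries no formal charges and holds a five-membered ring.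

As drawn, from left to right, this step is a 1,5-electrocyclisation of an N-vinyl nitrile imine.

The path has a single stage.

Two conventions come in here. For the energies along the path, here the level is B3LYP-D3(BJ)/def2-SVP in the gas phase, energies are told in electronic energy and a barrier is measured from the minimum at the reactant end of the path, save where something else is named. For the bonds, charges are IAO charges and bond orders are Wiberg bond orders in the IAO basis.

The atoms to watch are C6 and C9, the two ends of the new bond. How far apart do they stand on the climb, and what is the energy there?

Once 25% of the stretch of the path in which the bonds change lies behind, the electronic energy at B3LYP-D3(BJ)/def2-SVP in the gas phase has come to 18.5 kcal/mol above the minimum at the reactant end of the path; C6-C9 measures 2.44 Å (bond order 0.28).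

Where does the transition state lie?

The transition state lies at 30% of the stretch of the path in which the bonds change.

The transition state is the top of the climb, and its height is the barrier of this step. How high is it?

The climb comes out as a barrier of 18.7 kcal/mol at B3LYP-D3(BJ)/def2-SVP in the gas phase, in electronic energy, above the minimum at the reactant end of the path, and as a barrier of 15.4 kcal/mol at ωB97M-V/def2-TZVP//B3LYP-D3(BJ)/def2-SVP in the gas phase, in electronic energy, above the minimum at the reactant end of the path.

How far has the bond change come at the transition state?

Judged by how far the bond change has come at the transition state, 26% (under 40% early, over 60% late), the transition state is early; the per cent of the stretch says where it lies on the way, which is another measure.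

The new bond has its own progress along the stretch. Where is the change in C6-C9 at its midpoint?

C6-C9 has made half of its change by 48% of the stretch of the path in which the bonds change.

C6 and C9 are again the atoms to look at. What length and bond order does C6-C9 have beyond the transition state, and where does the energy stand by then?

Once 74% of the stretch of the path in which the bonds change lies behind, the electronic energy at B3LYP-D3(BJ)/def2-SVP in the gas phase has come to 2.3 kcal/mol below the minimum at the reactant end of the path; C6-C9 measures 1.91 Å (bond order 0.82).

The path goes on beyond the point at 74% of that stretch: the energy there is still 36.0 kcal/mol above the minimum at the product end of the path. The step as a whole has a -38.3 kcal/mol reaction energy at B3LYP-D3(BJ)/def2-SVP in the gas phase, in electronic energy, between the minima at the two ends of the path. B3LYP-D3(BJ)/def2-SVP puts this step's reaction energy too high: on the same geometries ωB97M-V/def2-TZVP gives -49.8 kcal/mol.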